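`C[C@@H:2]1[CH:8]=[C:1](C2CCCC2)[O:6]1`

I start with the drawing. A methyl group sits on C2, a cyclopentyl group sits on C1, and C8 between them carries a single hydrogen. O6, C2, C8 and C1 make a ring of four atoms, and C1 and C8 share the double bond. The whole step as drawn is `C[C@@H:2]1[CH:8]=[C:1](C2CCCC2)[O:6]1>>C/[CH:2]=[CH:8]/[C:1](C1CCCC1)=[O:6]`.

As drawn, from left to right, this step is a four-electron ring opening of a 2H-oxete.

I go through the bonds. O6-C2 breaks. C8-C2 rises to a double bond. C1-C8 drops to a single bond. O6-C1 rises to a double bond.

The saddle point and the minima on both sides were optimised at B3LYP-D3(BJ)/def2-SVP in gas phase. Every other level here is a single point on those structures. So I have two questions. How high is the barrier at each level? What becomes of the reaction energy from level to level? Unless something else is named, an energy here is an electronic energy at B3LYP-D3(BJ)/def2-SVP in the gas phase, and a barrier is counted from the reactant at its lowest located minimum.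

I take the shifts now. I begin by keeping the basis set of the geometry's level and changing the method.

Set against B3LYP-D3(BJ)/def2-SVP, PBE0-D3(BJ)/def2-SVP//B3LYP-D3(BJ)/def2-SVP raises the barrier, counted from the reactant at its lowest located minimum, by 3.5 kcal/mol, both in electronic energy in the gas phase.

I stay on that basis set and change the method once more.

Set against B3LYP-D3(BJ)/def2-SVP, ωB97X-D/def2-SVP//B3LYP-D3(BJ)/def2-SVP raises the barrier, counted from the reactant at its lowest located minimum, by 4.3 kcal/mol, both in electronic energy in the gas phase.

Next I keep this method and change the basis set.

Set against B3LYP-D3(BJ)/def2-SVP, ωB97X-D/6-311+G(d,p)//B3LYP-D3(BJ)/def2-SVP raises the barrier, counted from the reactant at its lowest located minimum, by 2.1 kcal/mol, both in electronic energy in the gas phase.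

I change the basis set again.

Set against B3LYP-D3(BJ)/def2-SVP, ωB97X-D/def2-TZVP//B3LYP-D3(BJ)/def2-SVP raises the barrier, counted from the reactant at its lowest located minimum, by 2.6 kcal/mol, both in electronic energy in the gas phase.

Now I keep that basis set and move to the remaining method.

Set against B3LYP-D3(BJ)/def2-SVP, ωB97M-V/def2-TZVP//B3LYP-D3(BJ)/def2-SVP raises the barrier, counted from the reactant at its lowest located minimum, by 2.4 kcal/mol, both in electronic energy in the gas phase.

Now the barriers themselves, in the same order. I put down a barrier of 24.0 kcal/mol in electronic energy above the reactant at its lowest located minimum at B3LYP-D3(BJ)/def2-SVP in the gas phase. Beside it stands a barrier of 27.4 kcal/mol in electronic energy above the reactant at its lowest located minimum at PBE0-D3(BJ)/def2-SVP//B3LYP-D3(BJ)/def2-SVP in the gas phase. Next comes a barrier of 28.3 kcal/mol in electronic energy above the reactant at its lowest located minimum at ωB97X-D/def2-SVP//B3LYP-D3(BJ)/def2-SVP in the gas phase. Then I note a barrier of 26.1 kcal/mol in electronic energy above the reactant at its lowest located minimum at ωB97X-D/6-311+G(d,p)//B3LYP-D3(BJ)/def2-SVP in the gas phase. The list goes on with a barrier of 26.6 kcal/mol in electronic energy above the reactant at its lowest located minimum at ωB97X-D/def2-TZVP//B3LYP-D3(BJ)/def2-SVP in the gas phase. It closes with a barrier of 26.4 kcal/mol in electronic energy above the reactant at its lowest located minimum at ωB97M-V/def2-TZVP//B3LYP-D3(BJ)/def2-SVP in the gas phase.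

That leaves the second question, and I keep the order. I begin with a reaction energy in electronic energy between the separate, relaxed molecules of the two sides at B3LYP-D3(BJ)/def2-SVP in the gas phase that comes to -28.2 kcal/mol. Beside it I write a reaction energy in electronic energy between the separate, relaxed molecules of the two sides at PBE0-D3(BJ)/def2-SVP//B3LYP-D3(BJ)/def2-SVP in the gas phase that comes to -23.7 kcal/mol. Next comes a reaction energy in electronic energy between the separate, relaxed molecules of the two sides at ωB97X-D/def2-SVP//B3LYP-D3(BJ)/def2-SVP in the gas phase that comes to -24.7 kcal/mol. Then I note a reaction energy in electronic energy between the separate, relaxed molecules of the two sides at ωB97X-D/6-311+G(d,p)//B3LYP-D3(BJ)/def2-SVP in the gas phase that comes to -25.7 kcal/mol. The list goes on with a reaction energy in electronic energy between the separate, relaxed molecules of the two sides at ωB97X-D/def2-TZVP//B3LYP-D3(BJ)/def2-SVP in the gas phase that comes to -25.0 kcal/mol. It closes with a reaction energy in electronic energy between the separate, relaxed molecules of the two sides at ωB97M-V/def2-TZVP//B3LYP-D3(BJ)/def2-SVP in the gas phase that comes to -24.3 kcal/mol.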